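The bonds to be made and broken run between labelled atoms, and the labels are those of this step: `Clc1ccc([C:3]#[N+:9][S-:4])cc1.CCO[C:6]#[CH:8]>>CCO[c:6]1[s:4][n:9][c:3](-c2ccc(Cl)cc2)[cH:8]1`.

The step drawn here, read from left to right, is a 1,3-dipolar cycloaddition of a nitrile sulfide to an alkyne.

What stands on the left? The nitrile sulfide is a chain of three labelled atoms, C3, N9 and S4, with a triple bond C3-N9, a positive formal charge on N9 and a negative formal charge on S4. Its C3 carries a phenyl ring with a chlorine atom in the para position. The alkyne is ethoxyethyne, with a triple bond C6-C8 at the end of the molecule. Its C6 carries the ethoxy group through oxygen, and its C8 carries a hydrogen atom.

What stands on the right? One neutral molecule, an isothiazole, whose five-membered ring runs S4, N9, C3, C8, C6 and back to S4. The two formal charges of the left side have no counterpart here.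

Which bonds are new? Two bonds form, each joining an end of the nitrile sulfide to an end of the alkyne: C3-C8 forms between the aryl-bearing carbon and the hydrogen-bearing carbon, and S4-C6 forms between sulfur and the ethoxy-bearing carbon.

Which bonds are gone? No connection between two atoms is lost in the drawing. C3-N9 is a triple bond on the left and a double bond of the ring on the right, written in alternating form. C8-C6 is likewise triple on the left and a double bond of the ring on the right.

Both reaction energies are differences between the separate, relaxed molecules of the two sides, product side less reactant side; the geometries, the harmonic frequencies and the energies all come from one level, B3LYP-D3(BJ)/def2-SVP in the gas phase; in this class two molecules become one.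

The correction of this step is +4.0 kcal/mol: its reaction energy is -86.8 kcal/mol in electronic energy and -82.8 kcal/mol with zero-point energy.

Zero-point energy is what vibrations hold even at absolute zero; one molecule made from two has more vibrations than the two had together.

Leaving the class aside and counting all 22,029 computed steps in which two molecules become one, none larger than 28 non-hydrogen atoms, the correction has a median of +4.5 kcal/mol, and four in five lie between +3.4 kcal/mol and +5.6 kcal/mol; where no class is known, add 4.5 kcal/mol to the electronic reaction energy and keep a margin of 1.1 kcal/mol. That count is mostly of cycloadditions, though, and a whole class of any kind can lie outside its margin.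

The 396 steps counted for this class have their median correction at +4.1 kcal/mol, and four in five of the corrections lie between +3.6 kcal/mol and +4.8 kcal/mol; the step told here stands inside that range.

The finer rule puts the reaction energy with zero-point energy of a further step of the class at its electronic reaction energy plus 4.1 kcal/mol, margin 0.7 kcal/mol (how far that range reaches from its median); what the margin covers is the correction's spread, not the error of a reaction energy.

On this step, by the count of molecules alone, -86.8 kcal/mol plus 4.5 kcal/mol gives -82.3 kcal/mol, 0.5 kcal/mol from the computed -82.8 kcal/mol: inside the count's margin of 1.1 kcal/mol.

The class's rule on this step: -86.8 kcal/mol plus 4.1 kcal/mol gives -82.7 kcal/mol, 0.1 kcal/mol from the computed -82.8 kcal/mol, inside the class's margin of 0.7 kcal/mol; the nearer estimate is the class's.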